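Next to the reacting atoms of `COC(=O)[C:3]1=[C:1](F)[CH2:7][S:5](=O)(=O)[CH2:9]1>>COC(=O)[C:3]([C:1](F)=[CH2:7])=[CH2:9].O=[S:5]=O` stand a fluorine on C1 and a methyl ester group on C3, the ester bonded through its carbonyl carbon. The step drawn here, read from left to right, is a cheletropic loss of sulfur dioxide from a 3-sulfolene to a diene. The reactant `COC(=O)[C:3]1=[C:1](F)[CH2:7][S:5](=O)(=O)[CH2:9]1` is a five-membered ring built from C1, C3, C9, S5 and C7, with one carbon-carbon double bond, between C1 and C3, the two ring carbons that carry no hydrogen. S5 is a sulfone sulfur: it bears two oxygens, each doubly bonded, and its two remaining bonds go to the methylene carbons C7 and C9. C7 is attached to C1, and C9 to C3. Two molecules stand on the product side. One is `[CH2:7]=[C:1](F)[C:3](=[CH2:9])C(=O)OC`, an open-chain diene with methylene ends at C7 and C9. The other is `O=[S:5]=O`, sulfur dioxide, made up of S5 and its two oxygens. Two bonds break, C7-S5 and C9-S5. No new bond joins atoms that stand apart in the reactant. C7-C1 rises to a double bond, C3-C9 rises to a double bond, and C1-C3 drops to a single bond. One set of geometries, optimised at B3LYP-D3(BJ)/def2-SVP, serves both levels; the energies are electronic, in the gas phase; each reaction energy is taken between the separate, relaxed molecules of the two sides. For this step the calculation gives a reaction energy of -1.6 kcal/mol at B3LYP/def2-SVP and of 4.7 kcal/mol at B3LYP-D3(BJ)/def2-SVP; that is a shift of +6.3 kcal/mol; the reaction energy's sign turns between the two levels. In this class, with 493 steps counted, the shift has its median at +7.6 kcal/mol; +6.3 kcal/mol to +10.1 kcal/mol holds eight of ten; this step, one of those counted, lies at the lower end of that span. For a further step of this class, its reaction energy at B3LYP/def2-SVP plus 7.6 kcal/mol stands for the one at B3LYP-D3(BJ)/def2-SVP, allowing 2.5 kcal/mol, as far as that span reaches from the median; such a margin covers the move from one level to the other and says nothing of the error left at the second. Worked on this step, -1.6 kcal/mol plus 7.6 kcal/mol makes 6.0 kcal/mol; the calculation at B3LYP-D3(BJ)/def2-SVP has 4.7 kcal/mol, a gap of 1.3 kcal/mol, inside the margin. Oxidised sulfur needs a larger basis than def2-SVP. For steps of this kind the more reliable ωB97M-V/def2-TZVP puts the reaction energy about 9 kcal/mol higher than B3LYP-D3(BJ)/def2-SVP does, which would make it about +14 kcal/mol for this step.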